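Look at what sits on and next to the reacting atoms in this step: `C/[N:7]=[N:9]/[O:3][CH:2](C)C>>C/[N:7]=[N+:9](/[O-:3])[CH:2](C)C`. Sorted by what happens to the bonds, this step stands with steps that start from one molecule, from two public data sets, recomputed alike, in which likewise a carbon-nitrogen bond forms and a carbon-oxygen bond breaks. The sorting looks at the changing bonds and at which of them share an atom, at nothing beyond in the molecule; the members hold up to 10 non-hydrogen atoms. What do you see at the carbon end? C2 carries one hydrogen and two methyl groups, and its fourth bond goes to O3, which gives you an isopropyl group on oxygen. And at the other end? O3 is also joined to N9, N9 is double-bonded to N7, and N7 carries a methyl group. The chain is open, with no ring, and no atom in it bears a formal charge. N9 has two neighbours, O3 and N7. Which bonds have to change? Read the two sides and you find that C2-O3 breaks and C2-N9 forms, which places the isopropyl group on nitrogen. What is new in the product? N9 now has three neighbours, N7, O3 and C2, and bears a formal positive charge; O3 is bonded to N9 alone and bears a formal negative charge. And the saddle point? There three of the four labelled atoms form a ring, C2, O3 and N9, and N7 lies outside it. Geometries from B3LYP-D3(BJ)/def2-SVP; on them electronic energies in the gas phase, barriers from the minimum at the reactant end of the path. Between M06-2X/def2-TZVP and ωB97M-V/def2-TZVP this step's barrier moves by -3.0 kcal/mol: from 72.5 kcal/mol to 69.5 kcal/mol. Over 120 steps of the class, computed alike, that change has a median of -2.3 kcal/mol; its middle eight tenths run from -3.1 kcal/mol to -0.2 kcal/mol: this step lies inside that span. With the median of the class added, the barrier at M06-2X/def2-TZVP met the one at ωB97M-V/def2-TZVP within 2.1 kcal/mol in eight of ten or more of the counted steps; the same sum and allowance serve for a next step computed alike. Taken as it is, this step's barrier at M06-2X/def2-TZVP misses the one at ωB97M-V/def2-TZVP by 3.0 kcal/mol; with the median added it reads 70.2 kcal/mol and misses by 0.7 kcal/mol: within the allowance. This step is one of the 120 steps counted.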